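Drawn out, the hydroxy member is `C=[C:8](/[C:5](C)=[N:7]/O)[CH3:3]` and the methyl member is `C=[C:8](/[C:5](C)=[N:7]/C)[CH3:3]`. In both, C8 carries the methyl carbon C3 and a terminal methylene group, and it is bonded to C5. C5 carries a methyl group of its own and is double-bonded to N7. The one thing that differs is the group on N7: a hydroxy group in one case, a methyl group in the other.

Setting reactant beside product, `C=[C:8](/[C:5](C)=[N:7]/O)[CH3:3]>>C=[C:8]=[C:5](C)[N:7](O)[CH3:3]` for the hydroxy member, shows what must change. C3-C8 breaks. C3-N7 forms. C5-N7 drops to a single bond and C5-C8 rises to a double bond, giving an allene with an amine nitrogen on it. At the transition state the reacting atoms C3, C8, C5 and N7 form a ring of four atoms. The varied group therefore sits directly on an atom that gains a bond.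

From the structures alone, the forecaster reasoned that a hydroxy group would pull electron density off N7 and make it a poorer receiver for the incoming carbon. It thought as well that the oxygen lone pair would stabilise the hydroxy reactant through conjugation with the carbon-nitrogen double bond. The forecaster argued that a methyl group on nitrogen should do the opposite and should help the new bond to develop. The forecaster expected the hydroxylamine product to be the poorer of the two products, and it thought that this would count in the same direction. It expected the methyl member to have the lower barrier, and it judged that the gap should stay moderate since the four-membered arrangement would govern both members.

A word on the energies before any of them: unless something else is named, an energy here is an electronic energy at B3LYP-D3/TZVP in the gas phase, and a barrier is counted from the reactant as the data set optimised it on its own. The energies are the RGD1 data set's own, at B3LYP-D3/TZVP; the set assigned each saddle point to its reaction with a trained classifier and reports no path followed from any of them at a DFT level; bond orders and charges are ours, at B3LYP-D3(BJ)/def2-SVP on the data set's geometries.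

On which member comes in below the other: the blind forecast that the methyl member would have the lower barrier holds: the barrier in electronic energy at B3LYP-D3/TZVP in the gas phase (above the reactant as the data set optimised it on its own) for the methyl member, 95.8 kcal/mol, is lower than that for the hydroxy member, 97.7 kcal/mol. As to the size of the difference, the blind forecast of 3.0 kcal/mol for the gap by which the methyl member would lie below the other, both barriers taken in electronic energy at B3LYP-D3/TZVP in the gas phase (above the reactant as the data set optimised it on its own), came out 1.1 kcal/mol too large, which counts as a hit. Put directly, the barrier in electronic energy at B3LYP-D3/TZVP in the gas phase (above the reactant as the data set optimised it on its own) of the hydroxy member lies 1.9 kcal/mol above that of the methyl member.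

Now the two transition states side by side. The changed group stands on N7, and the bonds to ask about are those that C3 makes and gives up. In the optimised geometries the two members are about the same in the C3-N7 distance and the C3-C8 distance, all at the transition state. On where the saddle points sit, the transition state is central in both members.

The charges come next, and for these bond orders are Wiberg bond orders in the IAO basis and charges are IAO charges, at B3LYP-D3(BJ)/def2-SVP on the data set's geometries. At the nitrogen that bears the varied group, the charge on N7 at the transition state of the methyl member, -0.19 e, is more negative than that at the transition state of the hydroxy member, -0.07 e. For the migrating carbon, the charge on C3 at the transition state of the hydroxy member, -0.35 e, is more negative than that at the transition state of the methyl member, -0.32 e. At the carbon it is attached to in the reactant, the charge on C8 at the transition state of the hydroxy member, -0.07 e, is more positive than that at the transition state of the methyl member, -0.17 e.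

The products differ too: the reaction energy in electronic energy at B3LYP-D3/TZVP in the gas phase (between the molecules of the two sides, each as the data set optimised it on its own) for the methyl member, 24.4 kcal/mol, is lower than that for the hydroxy member, 33.0 kcal/mol.

Which of these charges goes with the barrier in this pair?

In this pair the lower barrier in electronic energy at B3LYP-D3/TZVP in the gas phase goes with the more negative charge on C8 at the transition state.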